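What can be trusted before any calculation? Only what is drawn. In `CC[CH:4]=[N+:5]=[N-:3]` the carbon C4 carries an ethyl group and one hydrogen, and it is bonded to N5, which is bonded to the terminal nitrogen N3. In `C[C:7](C)=[CH2:2]` the double bond joins C7, which carries two methyl groups, to C2, a bare methylene end.

Which atoms must meet? There are two answers. On the substituted carbon at carbon path, C4-C7 forms and N3-C2 forms. That path is written `CC[CH:4]=[N+:5]=[N-:3].C[C:7](C)=[CH2:2]>>CC[C@H:4]1[N:5]=[N:3][CH2:2][C:7]1(C)C`, and its product is `CC[C@H:4]1[N:5]=[N:3][CH2:2][C:7]1(C)C`. On the substituted carbon at nitrogen path, C4-C2 forms and N3-C7 forms. That path is written `CC[CH:4]=[N+:5]=[N-:3].C[C:7](C)=[CH2:2]>>CC[C@@H:4]1[N:5]=[N:3][C:7](C)(C)[CH2:2]1`, and its product is `CC[C@H:4]1[CH2:2][C:7](C)(C)[N:3]=[N:5]1`. Each product holds a ring of five atoms, and in each the bond between C2 and C7 drops to a single bond, as does the bond between C4 and N5. The two drawings differ in where the dimethyl carbon ends up relative to the ethyl-bearing carbon and the nitrogens.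

What could be guessed from this alone? The forecaster reasoned that C4 should attach at the accessible methylene C2. The forecaster supposed that this would leave partial positive charge on C7, where the two methyl groups should stabilise it, but that polarity is probably mistaken, since C4 is the nucleophilic end of the diazo compound. The forecaster thought that N3 would tolerate the substituted carbon C7 better than C4 would. Joining C4 to C7 would press the ethyl group against the two methyls, and with the same supposed polarity it would also put charge on C2, which could not stabilise it. The forecaster expected that the substituted carbon at nitrogen path would have the clearly lower barrier, and it guessed a figure for the gap.

Any energy needs a stated reference: the level is ωB97M-V/def2-TZVP//B3LYP-D3(BJ)/def2-SVP in the gas phase and the energies are given in electronic energy, unless something else is named; a barrier is counted from the separated molecules. On the direction of the comparison, the blind forecast that the substituted carbon at nitrogen path would have the lower barrier holds: the barrier in electronic energy above the separated molecules at ωB97M-V/def2-TZVP//B3LYP-D3(BJ)/def2-SVP in the gas phase on the substituted carbon at carbon path, 18.3 kcal/mol, is higher than that on the substituted carbon at nitrogen path, 15.6 kcal/mol. The blind forecast of 3.5 kcal/mol for the gap by which the substituted carbon at nitrogen path would lie below the other, both barriers taken in electronic energy above the separated molecules at ωB97M-V/def2-TZVP//B3LYP-D3(BJ)/def2-SVP in the gas phase, came out 0.8 kcal/mol too large, which counts as a hit.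

What does the calculation make of these two barriers? The substituted carbon at nitrogen path is favoured over the substituted carbon at carbon path, of the paths computed, and the barrier in electronic energy above the separated molecules at ωB97M-V/def2-TZVP//B3LYP-D3(BJ)/def2-SVP in the gas phase of the substituted carbon at carbon path lies 2.7 kcal/mol above that of the substituted carbon at nitrogen path.

The next thing to know is what the two transition states look like. On each path the reacting atoms form a ring of five atoms. How far apart do the new partners still stand? The saddle point of the substituted carbon at carbon path shows lengths of 2.29 Å for C4-C7 and 2.24 Å for N3-C2 at the transition state of the substituted carbon at carbon path. Its counterpart on the substituted carbon at nitrogen path shows lengths of 2.25 Å for C4-C2 and 2.32 Å for N3-C7 at the transition state of the substituted carbon at nitrogen path.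

Lengths alone leave open how much bonding has happened, and for that a measure must be defined: the bond orders are of Wiberg's kind, in the IAO basis, at B3LYP-D3(BJ)/def2-SVP. The mean share of their change in bond order that the two forming bonds have made at the transition state of the substituted carbon at nitrogen path, 31%, and that at the transition state of the substituted carbon at carbon path, 34%, are about the same. Where does that place the saddle points along the reaction? The transition state is early in both paths.

Do the two new bonds of a path keep pace with each other? The synchronicity at the transition state of the substituted carbon at nitrogen path, 0.89, is smaller than that at the transition state of the substituted carbon at carbon path, 0.96. At the transition state of the substituted carbon at carbon path, C4-C7 and N3-C2 are about equally far along.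

Two checks remain. What does the comparison look like at the level that supplied the geometries? There, the barrier in electronic energy above the separated molecules at B3LYP-D3(BJ)/def2-SVP in the gas phase on the substituted carbon at carbon path, 14.5 kcal/mol, is higher than that on the substituted carbon at nitrogen path, 11.7 kcal/mol. And what of the products themselves? The reaction energy in electronic energy between the separate, relaxed molecules of the two sides at ωB97M-V/def2-TZVP//B3LYP-D3(BJ)/def2-SVP in the gas phase on the substituted carbon at nitrogen path, -42.6 kcal/mol, is lower than that on the substituted carbon at carbon path, -39.0 kcal/mol.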